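The reactant `C[O:3][C:8](=O)[CH:5](C)[C:4]#N` has a central carbon, C5, that carries four different neighbours: a hydrogen, a methyl group, the cyano carbon C4 and the ester carbonyl carbon C8. C8 in turn holds the carbonyl oxygen and the methoxy oxygen O3. The atoms C5, C8, O3 and C4 therefore lie in a chain in which O3 and C4 are the two ends, each one atom away from the C5-C8 link. The products are `C[CH:5]=[C:8]=O` and `C[O:3][C:4]#N`. Reading one side against the other, C5-C4 breaks, C8-O3 breaks, and O3-C4 forms, so that the cyano group ends up on the methoxy oxygen. C5-C8, drawn single in the ester, rises to a double bond in the cumulated product. No hydrogen changes place. At the transition state the reacting atoms form a ring of four atoms.

From the structures alone, the forecaster reasoned that a four-centre fragmentation of this kind must break bonds ahead of any compensating bonding, and it expected a high barrier for that reason. The forecaster judged both fragments to be poorer in stability than the ester, so the transition state should look like the products. On the sequence, the forecaster thought that the cyano carbon could loosen from C5 while the ester oxygen still kept its grip on C8. The alpha carbon was thought to be able to carry the character left on it during the shift. The exchange at oxygen was expected to come afterwards, so the path would show two phases across its one saddle point.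

Before the path is followed, two conventions are needed: by bond order is meant the Wiberg bond order in the IAO basis, and energies are given in electronic energy at B3LYP-D3(BJ)/def2-SVP in the gas phase, unless something else is named, and a barrier is counted from the minimum at the reactant end of the path.

The place to look is the top of the profile, where all three bonds of the exchange can be read side by side: at 49% of the stretch of the path in which the bonds change the electronic energy at B3LYP-D3(BJ)/def2-SVP in the gas phase is 82.8 kcal/mol above the minimum at the reactant end of the path, with O3-C4 at 1.51 Å (bond order 0.71), C5-C4 at 1.59 Å (0.78), C8-O3 at 2.01 Å (0.29). As for the saddle point, the transition state lies at 49% of the stretch of the path in which the bonds change. Concerning the position of that saddle point, the blind forecast that the transition state would be late does not hold: judged by how far the bond changes have come, the transition state is central.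

The climb from the ester comes out as a barrier in electronic energy above the minimum at the reactant end of the path at B3LYP-D3(BJ)/def2-SVP in the gas phase that comes to 82.8 kcal/mol. A single-point energy on the same geometry yields a barrier in electronic energy above the minimum at the reactant end of the path at ωB97M-V/def2-TZVP//B3LYP-D3(BJ)/def2-SVP in the gas phase that comes to 86.0 kcal/mol. Set against the height of the climb, the blind forecast of 60.0 kcal/mol for the barrier in electronic energy above the minimum at the reactant end of the path at B3LYP-D3(BJ)/def2-SVP in the gas phase lies 22.8 kcal/mol under the calculated value.

Which of the bonds moves when? For the two bonds that break, along the path C8-O3 changes before C5-C4. The midpoints locate this on the path: C8-O3 is half changed at 33% of the stretch of the path in which the bonds change, and C5-C4 is half changed at 69% of that stretch. The forecaster's guess that C5-C4 would loosen while O3 still kept its grip on C8 does not hold. For the new bond to oxygen, O3-C4 is half changed at 43% of that stretch. The blind forecast that C5-C4 would change before O3-C4 along the path does not hold: along the path O3-C4 changes before C5-C4.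

Beyond the saddle point, what remains to be examined is the link between C5 and the cyano carbon, along with what is left of the contact between C8 and the methoxy oxygen. On the product side, at 74% of the stretch of the path in which the bonds change the electronic energy at B3LYP-D3(BJ)/def2-SVP in the gas phase is 74.9 kcal/mol above the minimum at the reactant end of the path, with O3-C4 at 1.36 Å (bond order 0.99), C5-C4 at 1.85 Å (0.44), C8-O3 at 2.34 Å (0.06). As to how the profile is built, the blind forecast that the path would run in two stages does not hold: the path has a single stage.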